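What could a forecaster know here before any calculation? It had the structures, the bonds that change, the level, the medium and the questions to answer. It had no number from the calculation: no energy, no length, no bond order.

The reaction as drawn is `Clc1ccc([NH2:2])cc1.CSC=[C:4]=[O:7]>>CS/C=[C:4](\[NH2+:2]c1ccc(Cl)cc1)[O-:7]`. As drawn, from left to right, this step is a binding step of an addition of a nitrogen nucleophile to a heterocumulene (the nitrogen binds to the middle carbon and the zwitterion forms). Partner A is `[NH2:2]c1ccc(Cl)cc1`, which bears N2, and partner B is `CSC=[C:4]=[O:7]`, which bears C4 and O7. On the left, N2 is the amine nitrogen on a benzene ring, and the chlorine stands on the ring carbon opposite the one that bears N2. C4 is double-bonded to O7 and to a second carbon, and that second carbon carries the methylthio group. On the right, N2 is bound to C4, with a positive charge on N2 and a negative charge on O7. N2-C4 forms, and C4-O7 drops to a single bond. N2 keeps both of its hydrogens.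

Three things have to be known: how high the barrier is, how long N2-C4 is at the transition state, and where that transition state stands on the path.

The forecaster reasoned that the chlorine would make N2 a somewhat weaker nucleophile and raise the barrier a little. It reasoned that the methylthio group would make C4 less electrophilic and push the barrier up again. The forecaster argued that C4 should still be very electrophilic by nature. It expected an open attack on C4 that would meet no obstruction. The forecaster thought the polar medium should ease the separation of charge and lower the barrier. The forecaster concluded with a single figure for the barrier above the complex of the two partners.

For the geometry, the forecaster reasoned that much of the charge separation would have to be present at the transition state. It expected N2-C4 there to lie between a distant first contact and the finished bond. The forecaster judged the product to be only mildly stabilised, and it inferred a transition state roughly midway between complex and product.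

Now to the calculation, and the terms have to be fixed at the outset: unless something else is named, an energy here is an electronic energy at ωB97M-V/def2-TZVP on geometries from B3LYP-D3(BJ)/ma-def2-SVP (with p functions on hydrogen) in a conductor-like polarizable continuum model of tetrahydrofuran, and a barrier is counted from the complex of the two partners; the geometries were optimised in that medium too. Two questions come ahead of the height itself: how the frontier orbitals of the partners line up, and what each partner pays in shape.

On one side stands the HOMO of partner A at -5.9 eV at B3LYP-D3(BJ)/ma-def2-SVP (with p functions on hydrogen); on the other stands the LUMO of partner B at -1.7 eV at B3LYP-D3(BJ)/ma-def2-SVP (with p functions on hydrogen). Is that the closer of the two possible pairs? The gap from the HOMO of partner B to the LUMO of partner A at B3LYP-D3(BJ)/ma-def2-SVP (with p functions on hydrogen), 6.0 eV, is larger than the gap from the HOMO of partner A to the LUMO of partner B at B3LYP-D3(BJ)/ma-def2-SVP (with p functions on hydrogen), 4.1 eV.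

What does each partner pay to take up its shape at the saddle point? The electronic distortion energy of partner A at B3LYP-D3(BJ)/ma-def2-SVP (with p functions on hydrogen) in a conductor-like polarizable continuum model of tetrahydrofuran, 0.2 kcal/mol, is smaller than that of partner B, 8.1 kcal/mol. And what do the distorted partners get back from each other? The calculation reports an electronic interaction energy of -10.1 kcal/mol between the two distorted partners at the transition state at B3LYP-D3(BJ)/ma-def2-SVP (with p functions on hydrogen) in a conductor-like polarizable continuum model of tetrahydrofuran.

That brings the height itself. The calculation arrives at a barrier in electronic energy above the complex of the two partners at ωB97M-V/def2-TZVP//B3LYP-D3(BJ)/ma-def2-SVP (with p functions on hydrogen) in a conductor-like polarizable continuum model of tetrahydrofuran that comes to 4.4 kcal/mol. The blind forecast of 9.5 kcal/mol for the barrier in electronic energy above the complex of the two partners at ωB97M-V/def2-TZVP//B3LYP-D3(BJ)/ma-def2-SVP (with p functions on hydrogen) in a conductor-like polarizable continuum model of tetrahydrofuran lies 5.1 kcal/mol over the calculated value.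

The balance of the whole step is still open at this point. The step comes to a reaction energy of 0.2 kcal/mol in electronic energy between the minima at the two ends of the path at ωB97M-V/def2-TZVP//B3LYP-D3(BJ)/ma-def2-SVP (with p functions on hydrogen) in a conductor-like polarizable continuum model of tetrahydrofuran.

Is the structure at the top a true saddle point? It has a single imaginary frequency of 134i cm-1. How far apart are the two reacting atoms there? The optimised structure has N2-C4 measuring 2.31 Å at the transition state. The forecast of 2.00 Å for N2-C4 is 0.31 Å shorter than the calculated value. The path closes with N2-C4 measuring 1.60 Å at the product end of the path.

A distance is one measure; how much bonding exists at the saddle point is a separate question. By bond order is meant the Wiberg bond order in the IAO basis, at B3LYP-D3(BJ)/ma-def2-SVP (with p functions on hydrogen). The saddle point has an N2-C4 bond order of 0.19 at the transition state and a C4-O7 bond order of 1.91. N2-C4 has made 26% of its change in bond order.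

That leaves the place of the transition state along the path. The blind forecast that the transition state would be central does not hold: the saddle point is early.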